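What sits on the reacting atoms? One partner in both reactions is `C1C[N+:8]([O-:3])=[CH:6]C1`, a ring of five atoms in which N8 carries O3 and is doubly bonded to C6. The other partner is `C1COC([C:9]#[CH:4])O1` in one reaction and `N#CC[C:9]#[CH:4]` in the other. Each has a triple bond between C9 and C4, with a hydrogen on C4. C9 bears the group that varies: the 1,3-dioxolan-2-yl group or the cyanomethyl group. The reactions as drawn are `C1C[N+:8]([O-:3])=[CH:6]C1.C1COC([C:9]#[CH:4])O1>>C1C[N:8]2[O:3][CH:4]=[C:9](C3OCCO3)[C@H:6]2C1` and `C1C[N+:8]([O-:3])=[CH:6]C1.N#CC[C:9]#[CH:4]>>N#CC[C:9]1=[CH:4][O:3][N:8]2CCC[C@@H:6]21`. Two bonds form, C6-C9 and O3-C4, so the group stands directly on an atom that takes on a new bond. C6-N8 drops to a single bond, and the drawn product keeps a double bond between C9 and C4.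

What should the change do to the barrier? From the structures one would expect both groups to act on the triple bond through sigma bonds alone. The forecaster reasoned that both would pull electron density out of the triple bond and help the attack. It expected the cyano group to withdraw slightly more through its methylene. The forecaster argued that the acetal carbon on C9 would stand in the way of the forming bond, while the slim cyanomethyl group would leave room. The forecaster also thought that the acetal's oxygen lone pairs would repel the approaching O3. The forecaster concluded that the cyanomethyl member would have the lower barrier, and it guessed a size for the gap.

The level is ωB97M-V/def2-TZVP//B3LYP-D3(BJ)/def2-SVP in the gas phase, the energies are given in electronic energy and a barrier is counted from the complex of the two partners, unless something else is named. On the order of the two barriers, the blind forecast that the cyanomethyl member would have the lower barrier does not hold: the barrier in electronic energy above the complex of the two partners at ωB97M-V/def2-TZVP//B3LYP-D3(BJ)/def2-SVP in the gas phase for the 1,3-dioxolan-2-yl member, 17.4 kcal/mol, is lower than that for the cyanomethyl member, 19.6 kcal/mol. The blind forecast of 1.5 kcal/mol for the gap by which the cyanomethyl member would lie below the other, both barriers taken in electronic energy above the complex of the two partners at ωB97M-V/def2-TZVP//B3LYP-D3(BJ)/def2-SVP in the gas phase, came out 3.7 kcal/mol too large.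

How wide is the gap? In the calculation, the barrier in electronic energy above the complex of the two partners at ωB97M-V/def2-TZVP//B3LYP-D3(BJ)/def2-SVP in the gas phase of the 1,3-dioxolan-2-yl member lies 2.2 kcal/mol below that of the cyanomethyl member.

What do the two transition states look like? Bond orders are Wiberg bond orders in the IAO basis, at B3LYP-D3(BJ)/def2-SVP. The varied group stands on C9. The bonds to ask about are C6-C9, at the group, and then O3-C4. At the transition state of the cyanomethyl member, C6-C9 and O3-C4 are about equally far along, and O3-C4 and C6-C9 are about equally far along at the transition state of the 1,3-dioxolan-2-yl member. Set beside each other, the two members are about the same in the mean share of their change in bond order that the two forming bonds have made, the share of its change in bond order that C6-C9 has made, the share of its change in bond order that O3-C4 has made and the synchronicity, all at the transition state. As for the position on the path, the transition state is early in both members.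

Where does each path end? The reaction energy in electronic energy between the minima at the two ends of the path at ωB97M-V/def2-TZVP//B3LYP-D3(BJ)/def2-SVP in the gas phase for the 1,3-dioxolan-2-yl member, -45.6 kcal/mol, is lower than that for the cyanomethyl member, -43.9 kcal/mol.

How much hangs on the level of theory? The calculation comes to a barrier for the 1,3-dioxolan-2-yl member of 14.6 kcal/mol in electronic energy above the complex of the two partners at B3LYP-D3(BJ)/def2-SVP in the gas phase, beside a barrier for the cyanomethyl member of 16.4 kcal/mol in electronic energy above the complex of the two partners at B3LYP-D3(BJ)/def2-SVP in the gas phase.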